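Look at what sits on the reacting atoms in `[BH3-:9][NH3+:3].COC/[N:2]=[CH:5]/c1ccccc1>>[BH2:9][NH2:3].COC[NH:2][CH2:5]c1ccccc1`. On the imine, N2 carries a methoxymethyl group, a methylene joined through oxygen to a methyl, and C5 carries a phenyl ring and one hydrogen. N2 and C5 are joined by the double bond, and that double bond is the one unsaturated link outside the phenyl ring. The other partner is ammonia borane, and it has no carbon at all: B9 and N3 are joined to each other, B9 holds three hydrogens, N3 holds three hydrogens, and the drawing puts a formal plus on N3 and a formal minus on B9. Of those six hydrogens, two take part: H9 on B9 and H3 on N3. Every other hydrogen stays where it is.

Now read across the arrow. H3 starts on N3 and ends on N2, and H9 starts on B9 and ends on C5. So the nitrogen end of the imine takes the hydrogen from the nitrogen of the partner, and the carbon end takes the hydrogen from the boron. On the right-hand side the imine has become an amine: N2 holds the former H3 and the methoxymethyl group, and C5 is a methylene between N2 and the phenyl ring. The partner has become aminoborane, with two hydrogens left on B9, two left on N3, and no formal charges. B9 and N3 stay joined throughout. Both hydrogens move in this one step, between the complex of the two partners and the products. What does it cost to get them across?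

Energies are electronic, at B3LYP-D3(BJ)/def2-SVP; the barrier is counted from the complex of the two partners; each number in a solvent rests on single points at the gas-phase geometries and is set against the gas phase; 0.5 kcal/mol or less counts as about the same. For getting H3 and H9 across, the calculation finds a barrier of 18.7 kcal/mol in the gas phase. The phenyl ring on C5 and the methoxy oxygen keep all their bonds in this step. For acetonitrile, the conductor-like model raises the barrier by 4.6 kcal/mol; SMD raises it by 5.5 kcal/mol. For toluene, the conductor-like model raises the barrier by 2.6 kcal/mol; SMD raises it by 2.8 kcal/mol. Of the two solvents in the conductor-like model, acetonitrile gives the higher barrier, by 2.0 kcal/mol. By charge is meant the IAO charge. The named atoms are B9 and N3 of ammonia borane with its hydrogens H9 and H3, and N2 and C5 of the imine: H3-N3 breaks, B9-H9 breaks, H3-N2 forms, H9-C5 forms and C5-N2 drops to a single bond. At the transition state the named atoms bear about as much charge, signs aside, as at the reactant end of the path. Of every 100 steps computed alike whose named atoms bear about as much charge, signs aside, at the transition state, acetonitrile in the conductor-like model lowers the barrier in 51, leaves it about the same in 33 and raises it in 16: this step is one of the 16 with the higher barrier; in SMD acetonitrile raises this step's barrier.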